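Question: for the step `C[Si](C)(C)O[C:9]1=[C:3](C)[CH2:8]S[CH2:7]1>>C[Si](C)(C)O[c:9]1[c:3](C)[cH:8]s[cH:7]1.[H][H]`, which bonds change, in what sequence, and how high is the barrier?

In `C[Si](C)(C)O[C:9]1=[C:3](C)[CH2:8]S[CH2:7]1` the ring has five atoms. C7 and C8 are the two saturated ring carbons, each bonded to the sulfur, and they carry H7 and H8. The ring double bond joins C9 and C3. The trimethylsilyloxy group sits on C9, next to C7, and the methyl group sits on C3, next to C8. As drawn, H7-C7 and C8-H8 break and H7-H8 forms, while C7-C9 and C3-C8 gain double-bond character and C9-C3 drops to a single bond.

The step drawn here, read from left to right, is a loss of dihydrogen from a five-membered ring (a 1,4-elimination across the ring).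

The forecaster reasoned that the cost would lie in bringing H7 and H8 together across the ring, with both carbon-hydrogen bonds stretched and little stabilisation of the ring gained yet. The forecaster judged both substituents mild and the two carbon-hydrogen bonds nearly equivalent, so they should break in concert, with H7-H8 forming as they lengthen. The forecaster reasoned that a strongly stabilised product and a transition state with both bonds stretched would put that point near the middle of the path. The path was expected to run in one stage, with no plateau along the way.

The level is B3LYP-D3(BJ)/def2-SVP in the gas phase, the energies are given in electronic energy and a barrier is counted from the minimum at the reactant end of the path, unless something else is named. By bond order is meant the Wiberg bond order in the IAO basis, by charge the IAO charge.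

Look at H7 and H8 and the carbons that hold them: 26% into the stretch of the path in which the bonds change, the electronic energy at B3LYP-D3(BJ)/def2-SVP in the gas phase stands at 58.5 kcal/mol above the minimum at the reactant end of the path; H7-H8 is 1.19 Å long (bond order 0.27), H7-C7 is 1.44 Å long (0.62), C8-H8 is 1.44 Å long (0.62).

Where does the transition state lie on the path? 36% of the stretch of the path in which the bonds change lies before the transition state. The blind forecast that the transition state would be central holds: the three forming and breaking bonds have made 50% of their change in bond order at the transition state, on average: by that measure (under 40% early, over 60% late) it is central; where it lies on the way, in per cent of the stretch, is another measure.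

How high does that transition state stand? The calculation gives a 65.0 kcal/mol barrier in electronic energy above the minimum at the reactant end of the path at ωB97M-V/def2-TZVP//B3LYP-D3(BJ)/def2-SVP in the gas phase and a 61.5 kcal/mol barrier in electronic energy above the minimum at the reactant end of the path at B3LYP-D3(BJ)/def2-SVP in the gas phase. The blind forecast of 47.0 kcal/mol for the barrier in electronic energy above the minimum at the reactant end of the path at B3LYP-D3(BJ)/def2-SVP in the gas phase lies 14.5 kcal/mol under the calculated value.

Do H7-C7 and C8-H8 change one after the other? The blind forecast that the two bonds would change together along the path holds: along the path H7-C7 and C8-H8 change together. At the transition state, H7-C7 and C8-H8 are about equally far along. For the forming bond, along the path H7-C7 and H7-H8 change together.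

And the number of stages along the path? The blind forecast that the path would run in one stage holds: the path has a single stage.

Now H7, C7, H8 and C8 once again: 99% into the stretch of the path in which the bonds change, the electronic energy at B3LYP-D3(BJ)/def2-SVP in the gas phase stands at 36.0 kcal/mol above the minimum at the reactant end of the path; H7-H8 is 0.77 Å long (bond order 0.93), H7-C7 is 2.15 Å long (0.04), C8-H8 is 2.17 Å long (0.04).

The path goes on beyond the point at 99% of that stretch: the energy there is still 19.9 kcal/mol above the minimum at the product end of the path. The step carries a reaction energy of 16.1 kcal/mol in electronic energy between the minima at the two ends of the path at B3LYP-D3(BJ)/def2-SVP in the gas phase.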